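The structures in `Clc1ccccc1/[CH:5]=[S+:6]/[O-:3].CS[CH:9]=[CH2:1]>>CS[C@H:9]1[C@@H:5](c2ccccc2Cl)[S:6][O:3][CH2:1]1` show which groups stand at the reacting atoms. C5 of the sulfine bears a phenyl ring with a chlorine at the ortho position and is double-bonded to S6, and S6 carries O3 with its negative charge. C9 of the alkene bears the methylthio group, while C1 is a bare methylene end. Two bonds form, C5-C9 and O3-C1, and C5-S6 and C9-C1 each drop to a single bond. The product ring holds five atoms: C5, S6, O3, C1 and C9.

As drawn, from left to right, this step is a 1,3-dipolar cycloaddition of a sulfine (a thiocarbonyl oxide) to an alkene.

From the structures one would expect the sulfur on C9 to activate the alkene. The sulfine should be a reasonably reactive dipole. The forecaster reasoned that the aryl group on C5 would stabilise the dipole, and it thought that losing this conjugation at the transition state would cost something. For the overall step, the forecaster reasoned that exchanging a weak carbon-sulfur pi bond and a carbon-carbon pi bond for two sigma bonds would release energy. The loss of aryl conjugation and the weakness of a ring with an oxygen-sulfur bond should temper that gain.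

To put numbers on the step, what follows is electronic energy at ωB97M-V/def2-TZVP on geometries from B3LYP-D3(BJ)/def2-SVP in the gas phase wherever nothing else is named, with each barrier counted from the separated molecules. The endo transition state, its reacting atoms in a ring of five, has a 16.5 kcal/mol barrier in electronic energy above the separated molecules at ωB97M-V/def2-TZVP//B3LYP-D3(BJ)/def2-SVP in the gas phase. Concerning the height of this saddle point, the blind forecast of 13.0 kcal/mol for the barrier in electronic energy above the separated molecules at ωB97M-V/def2-TZVP//B3LYP-D3(BJ)/def2-SVP in the gas phase came out 3.5 kcal/mol too low.

The bare electronic energy is the start of a series of kinds of energy. With the zero-point term, the calculation assigns the step an 18.1 kcal/mol barrier in electronic energy with zero-point energy above the separated molecules at ωB97M-V/def2-TZVP//B3LYP-D3(BJ)/def2-SVP in the gas phase. Enthalpy comes next, with a 17.4 kcal/mol barrier in enthalpy above the separated molecules at ωB97M-V/def2-TZVP//B3LYP-D3(BJ)/def2-SVP in the gas phase. The harmonic free energy then gives a 31.8 kcal/mol barrier in free energy (harmonic, 1 atm) above the separated molecules at ωB97M-V/def2-TZVP//B3LYP-D3(BJ)/def2-SVP in the gas phase. Going from electronic energy to free energy (harmonic, 1 atm) at B3LYP-D3(BJ)/def2-SVP in the gas phase raises the barrier, counted from the separated molecules, by 15.3 kcal/mol. A separate treatment of the low modes gives a 32.4 kcal/mol barrier in free energy (low modes after Grimme, 1 atm) above the separated molecules at ωB97M-V/def2-TZVP//B3LYP-D3(BJ)/def2-SVP in the gas phase.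

The standard state of a free energy for dissolved species is the reference concentration at which each species is counted, a fixed molarity in place of a fixed gas pressure. With that standard state, the harmonic treatment gives a 29.9 kcal/mol barrier in free energy (harmonic, 1 M) above the separated molecules at ωB97M-V/def2-TZVP//B3LYP-D3(BJ)/def2-SVP in the gas phase. The low-mode treatment on the same footing gives a 30.5 kcal/mol barrier in free energy (low modes after Grimme, 1 M) above the separated molecules at ωB97M-V/def2-TZVP//B3LYP-D3(BJ)/def2-SVP in the gas phase.

The step leads to `CS[C@@H]1COS[C@@H]1c1ccccc1Cl`. The path has a reaction energy in electronic energy between the minima at the two ends of the path at ωB97M-V/def2-TZVP//B3LYP-D3(BJ)/def2-SVP in the gas phase that comes to -27.4 kcal/mol. The same two minima have a reaction energy in electronic energy between the minima at the two ends of the path at B3LYP-D3(BJ)/def2-SVP in the gas phase that comes to -29.7 kcal/mol. The separated sides have a reaction energy in electronic energy between the separate, relaxed molecules of the two sides at ωB97M-V/def2-TZVP//B3LYP-D3(BJ)/def2-SVP in the gas phase that comes to -34.2 kcal/mol. The blind forecast of -30.0 kcal/mol for the reaction energy in electronic energy between the separate, relaxed molecules of the two sides at ωB97M-V/def2-TZVP//B3LYP-D3(BJ)/def2-SVP in the gas phase came out 4.2 kcal/mol too high.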